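Which bonds have to be made and which broken in `[CH:2]#[N+:1][CH2-:6].COC(=O)[C:4](CO)=[CH2:9]>>COC(=O)[C@@:4]1(CO)[CH:2]=[N:1][CH2:6][CH2:9]1`: do C2-C4 and C6-C9 cover it?

As drawn, from left to right, this step is a 1,3-dipolar cycloaddition of a nitrile ylide to an alkene.

Take your two bonds one at a time: C2-C4 forms, and C6-C9 forms. Now look at what they join. The ylide is a chain of three heavy atoms. C2 carries one hydrogen and a triple bond to N1, N1 carries the positive formal charge and a single bond to C6, and C6 carries two hydrogens and the negative formal charge. The alkene has its double bond between C4 and C9. C9 is a methylene end with two hydrogens, while C4 has no hydrogen and carries a methyl ester group and a hydroxymethyl group. On the way to the product, C4-C9 drops to a single bond. The triple bond between C2 and N1 becomes a double bond. No pair of atoms bonded on the left is separated on the right. The right side holds one molecule with a ring of five atoms: C2, N1, C6, C9 and C4. Its N1 and C6 carry no formal charge. C4 has four carbon neighbours and is drawn as a stereocentre of one configuration.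

Both levels are run on one set of geometries, from B3LYP-D3(BJ)/def2-SVP; each reaction energy is taken between the separate, relaxed molecules of the two sides; electronic energies in the gas phase are used throughout.

The reaction energy of this step is -63.5 kcal/mol at B3LYP/def2-SVP, -70.4 kcal/mol at B3LYP-D3(BJ)/def2-SVP: the reaction energy shifts by -6.9 kcal/mol.

Within the class, over 262 counted steps, the shift has its median at -7.4 kcal/mol; -9.0 kcal/mol to -6.1 kcal/mol holds eight of ten; this step is among those counted and lies inside that span.

Given a further step of the class, take 7.4 kcal/mol off its reaction energy at B3LYP/def2-SVP to estimate the one at B3LYP-D3(BJ)/def2-SVP, with a margin of 1.6 kcal/mol, as far as that span reaches from the median; such a margin covers the move from one level to the other and says nothing of the error left at the second.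

On this step: -63.5 kcal/mol less 7.4 kcal/mol gives -70.9 kcal/mol; at B3LYP-D3(BJ)/def2-SVP the calculation gives -70.4 kcal/mol; the difference, 0.5 kcal/mol, is inside the margin.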